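Both molecules, `C/[N:8]=[C:2](\C)[O:6][C:3](=O)CC(C)C` and `C/[N:8]=[C:2](\C)[O:6][C:3](=O)c1ccc(OC)cc1`, carry the same reacting core. A carbonyl carbon, C3, is bound to the oxygen O6. O6 is bound to C2, which bears a methyl group and a double bond to the nitrogen N8, and N8 bears a methyl group of its own. The labelled reaction of the isobutyl member, `CC(C)C[C:3](=O)[O:6]/[C:2](C)=[N:8]/C>>CC(C)C[C:3](=O)[N:8](C)[C:2](C)=[O:6]`, sets out the change, and the 4-methoxyphenyl member undergoes the same one, `COc1ccc([C:3](=O)[O:6]/[C:2](C)=[N:8]/C)cc1>>COc1ccc([C:3](=O)[N:8](C)[C:2](C)=[O:6])cc1`. The acyl group moves from oxygen to nitrogen: N8-C3 forms and O6-C3 breaks, while C2-O6 rises to a double bond and C2-N8 drops to a single bond.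

Only one thing differs between the two. The group on C3 is an isobutyl chain in one member and a 4-methoxyphenyl ring in the other. C3 gains one bond and loses another in this step, so the varied group sits directly on a reacting atom.

The forecaster reasoned that the barrier should depend on how willing C3 would be to accept a nucleophile. It reasoned that the 4-methoxyphenyl ring would feed electron density into the carbonyl at C3 in the reactant. It expected that conjugation to be largely forfeited at the transition state. The forecaster concluded that the donor would stabilize the reactant more than the transition state. The forecaster thought the isobutyl chain would have no conjugation to lose. The forecaster expected the isobutyl member to have the lower barrier and guessed a figure for the gap.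

Unless something else is named, an energy here is an electronic energy at ωB97M-V/def2-TZVP on geometries from B3LYP-D3(BJ)/def2-SVP in the gas phase, and a barrier is counted from the reactant at its lowest located minimum. The blind forecast that the isobutyl member would have the lower barrier holds: the barrier in electronic energy above the reactant at its lowest located minimum at ωB97M-V/def2-TZVP//B3LYP-D3(BJ)/def2-SVP in the gas phase for the 4-methoxyphenyl member, 23.0 kcal/mol, is higher than that for the isobutyl member, 20.3 kcal/mol. As to the size of the separation, the blind forecast of 2.5 kcal/mol for the gap by which the isobutyl member would lie below the other, both barriers taken in electronic energy above the reactant at its lowest located minimum at ωB97M-V/def2-TZVP//B3LYP-D3(BJ)/def2-SVP in the gas phase, came out 0.2 kcal/mol too small, which counts as a hit. With isobutyl in place of 4-methoxyphenyl on C3, the barrier in electronic energy above the reactant at its lowest located minimum at ωB97M-V/def2-TZVP//B3LYP-D3(BJ)/def2-SVP in the gas phase of the isobutyl member lies 2.7 kcal/mol below that of the 4-methoxyphenyl member.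

At the transition state the bonds to ask about are the two at C3, the atom that carries the varied group. The bond orders are of Wiberg's kind, in the IAO basis, at B3LYP-D3(BJ)/def2-SVP. How far has N8-C3 come in each member, and how far has O6-C3 gone? The two members are about the same in the mean share of their change in bond order that the two forming and breaking bonds have made, the share of its change in bond order that N8-C3 has made and the share of its change in bond order that O6-C3 has made, all at the transition state. On the place of the saddle point along the path, the transition state is central in both members. For how evenly the bonds change, the calculation gives a synchronicity of 0.87 at the transition state of the isobutyl member beside a synchronicity of 0.92 at the transition state of the 4-methoxyphenyl member.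

At the end of the step stand the products `CC(=O)N(C)C(=O)CC(C)C` and `COc1ccc(C(=O)N(C)C(C)=O)cc1`, and the reaction energy in electronic energy between the separate, relaxed molecules of the two sides at ωB97M-V/def2-TZVP//B3LYP-D3(BJ)/def2-SVP in the gas phase for the isobutyl member, -15.9 kcal/mol, is lower than that for the 4-methoxyphenyl member, -14.4 kcal/mol. The geometries carry energies of their own, and the barrier in electronic energy above the reactant at its lowest located minimum at B3LYP-D3(BJ)/def2-SVP in the gas phase for the 4-methoxyphenyl member, 21.9 kcal/mol, is higher than that for the isobutyl member, 18.7 kcal/mol.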